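What barrier and what transition state does the step `O=C(C(F)(F)F)[c:6]1[c:10]([O:3][CH2:9][CH:11]=[CH2:5])[cH:2]c[cH:7][cH:12]1>>O=C(C(F)(F)F)[C@@:6]1([CH2:5][CH:11]=[CH2:9])[C:10](=[O:3])[CH:2]=C[CH:7]=[CH:12]1` have?

The forecaster reasoned that the product would stay a cyclohexadienone with a quaternary centre at C6, with no simple proton shift open to restore the ring. As drawn, from left to right, this step is a Claisen-type [3,3]-sigmatropic rearrangement of an allyl vinyl or allyl aryl ether, sulfide or amine. In the drawing, C6-C5 forms and O3-C9 breaks. The ring in which these bonds change has six atoms, O3, C10, C6, C5, C11 and C9, and at the transition state it is a boat.

The forecaster argued that the step would give up the benzene ring and would be clearly uphill. It thought the trifluoroacetyl group would draw electron density from C6, the ring carbon that would have to act as the nucleophilic end; that should weaken the developing carbon-carbon interaction and raise the barrier. The boat was expected to add to the cost, with the two allylic fragments eclipsed and their overlap poorer. From these three arguments the forecaster inferred a value for the free-energy barrier. For the geometry, the forecaster pictured a breaking carbon-oxygen bond that would be strongly stretched and a forming carbon-carbon bond that would still be long. The boat should open the ring a little further. It reasoned that the uphill loss of the ring and the deactivated C6 would bring bond making somewhat forward, so the transition state would be central and would not be early. The forecaster guessed one length for C6-C5 and another for O3-C9.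

The answer starts with the energy, and the level is B3LYP-D3(BJ)/def2-SVP in the gas phase, the energies are given in free energy (harmonic, 1 M) and a barrier is counted from the minimum at the reactant end of the path, unless something else is named. The calculation arrives at a barrier of 35.3 kcal/mol at B3LYP-D3(BJ)/def2-SVP in the gas phase, in free energy (harmonic, 1 M), above the minimum at the reactant end of the path. The blind forecast of 38.0 kcal/mol for the barrier in free energy (harmonic, 1 M) above the minimum at the reactant end of the path at B3LYP-D3(BJ)/def2-SVP in the gas phase turned out 2.7 kcal/mol too high. The profile closes with a reaction energy of 13.0 kcal/mol at B3LYP-D3(BJ)/def2-SVP in the gas phase, in free energy (harmonic, 1 M), between the minima at the two ends of the path.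

Next come the two bonds named in the drawing. The product carries C6-C5 measuring 1.57 Å at the product end of the path. The optimised transition state has C6-C5 measuring 2.26 Å at the transition state; the forecast of 2.25 Å for C6-C5 turned out 0.01 Å too short, which counts as a hit. On the oxygen side, the ether starts with O3-C9 measuring 1.44 Å at the reactant end of the path. The transition state then has O3-C9 measuring 2.33 Å at the transition state. The forecast of 1.95 Å for O3-C9 turned out 0.38 Å too short.

Bond orders are Wiberg bond orders in the IAO basis and charges are IAO charges. How far have the bonds come? The transition state has a C6-C5 bond order of 0.35 at the transition state and an O3-C9 bond order of 0.17. Around C10 the same structure shows a C10-O3 bond order of 1.56 and a C6-C10 bond order of 1.08. The allyl chain shows a C9-C11 bond order of 1.59 and a C11-C5 bond order of 1.39. Outside the ring of six stand a C12-C6 bond order of 1.21, a C10-C2 bond order of 1.16 and a C7-C12 bond order of 1.62.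

The charges can be read atom by atom. The oxygen shows -0.36 e on O3 at the reactant end of the path beside -0.44 e on O3 at the transition state. At one allyl end the calculation has -0.04 e on C9 at the reactant end of the path beside -0.15 e on C9 at the transition state. At the other end stand -0.28 e on C5 at the reactant end of the path beside -0.18 e on C5 at the transition state.

On progress, C6-C5 stands at 38% of its change in bond order, and O3-C9 stands at 81% of its change in bond order. On average the two forming and breaking bonds stand at 60% of their change in bond order. At the transition state, C6-C5 is less advanced than O3-C9. Along the path C6-C5 lags behind O3-C9. Along the path the bonds change in one stage. As to the position of the transition state on the path, the blind forecast that the transition state would be central holds: the transition state is central.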